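`COC(=O)C[C:3]#[N+:7][S-:9].c1cc([CH:4]=[CH2:6])co1`

C3 of `COC(=O)C[C:3]#[N+:7][S-:9]` carries a methylene group, and that methylene leads on to the methyl ester. C3 is triply bonded to N7, N7 bears a formal positive charge, and S9 at the end of the chain bears a formal negative charge. The other molecule, `[CH2:6]=[CH:4]c1ccoc1`, is a furan ring with a vinyl group. C4 bears the furan ring, while C6 is a bare methylene end.

Which ends can join? C3 and S9 can meet C4 and C6 in two ways. On the substituted carbon at carbon path, C3-C4 and S9-C6 form, giving `COC(=O)C[C:3]1=[N:7][S:9][CH2:6][C@@H:4]1c1ccoc1`. On the substituted carbon at sulfur path, C3-C6 and S9-C4 form, giving `COC(=O)C[C:3]1=[N:7][S:9][C@H:4](c2ccoc2)[CH2:6]1`. Each product holds a five-membered ring. On both paths C3-N7 drops to a double bond and C4-C6 drops to a single bond.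

Which pairing should have the lower barrier? The forecaster reasoned that the furan ring would push electron density into the vinyl group. It reasoned that the largest occupied-orbital coefficient would then fall on C6. The forecaster argued that the empty-orbital coefficient of the other molecule would sit on C3. From the structures one would expect that match to pair C3 with C6 and S9 with C4. The forecaster thought that this pairing would also keep the substituted carbons C3 and C4 apart. It thought that the sulfur-carbon bond would form at a longer distance and would tolerate a substituent better. The forecaster expected that the substituted carbon at sulfur path would have the lower barrier and guessed a definite size for the gap.

Unless something else is named, an energy here is an electronic energy at ωB97M-V/def2-TZVP on geometries from B3LYP-D3(BJ)/def2-SVP in the gas phase, and a barrier is counted from the separated molecules. The blind forecast that the substituted carbon at sulfur path would have the lower barrier does not hold: the barrier in electronic energy above the separated molecules at ωB97M-V/def2-TZVP//B3LYP-D3(BJ)/def2-SVP in the gas phase on the substituted carbon at sulfur path, 7.7 kcal/mol, is higher than that on the substituted carbon at carbon path, 6.1 kcal/mol. On the size of the gap, the blind forecast of 2.5 kcal/mol for the gap by which the substituted carbon at sulfur path would lie below the other, both barriers taken in electronic energy above the separated molecules at ωB97M-V/def2-TZVP//B3LYP-D3(BJ)/def2-SVP in the gas phase, came out 4.1 kcal/mol too large.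

Where does that leave the two paths? In electronic energy at ωB97M-V/def2-TZVP, the substituted carbon at carbon path is favoured over the substituted carbon at sulfur path, of the paths computed. Stated as a gap, the barrier in electronic energy above the separated molecules at ωB97M-V/def2-TZVP//B3LYP-D3(BJ)/def2-SVP in the gas phase of the substituted carbon at sulfur path lies 1.6 kcal/mol above that of the substituted carbon at carbon path. The two levels tried part ways on this verdict. On the geometry level, the barrier in electronic energy above the separated molecules at B3LYP-D3(BJ)/def2-SVP in the gas phase on the substituted carbon at carbon path, 1.3 kcal/mol, and that on the substituted carbon at sulfur path, 0.5 kcal/mol, are about the same.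

Do the products differ in energy? The reaction energy in electronic energy between the separate, relaxed molecules of the two sides at ωB97M-V/def2-TZVP//B3LYP-D3(BJ)/def2-SVP in the gas phase on the substituted carbon at carbon path, -53.4 kcal/mol, and that on the substituted carbon at sulfur path, -53.8 kcal/mol, are about the same.

How far have the new bonds come at the transition states? The bond orders are of Wiberg's kind, in the IAO basis and the charges are IAO charges, at B3LYP-D3(BJ)/def2-SVP. The transition state is early in both paths. C3-C4 has covered 29% of the way to its product bond order at the transition state of the substituted carbon at carbon path, and S9-C6 has covered 31% of the way to its product bond order. S9-C6 and C3-C4 are about equally far along at the transition state of the substituted carbon at carbon path. The other pairing has its own figures: C3-C6 has covered 32% of the way to its product bond order at the transition state of the substituted carbon at sulfur path, and S9-C4 has covered 20% of the way to its product bond order.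

Where does the charge sit at these two transition states? At the carbon end of the first molecule, the charge on C3 at the transition state of the substituted carbon at sulfur path, 0.10 e, is more negative than that at the transition state of the substituted carbon at carbon path, 0.13 e. The alkene carbons come next. One transition state shows a charge of -0.17 e on C4 at the transition state of the substituted carbon at carbon path and a charge of -0.28 e on C6. The other shows a charge of -0.11 e on C4 at the transition state of the substituted carbon at sulfur path and a charge of -0.31 e on C6.

The sulfur end remains. The charge on S9 at the transition state of the substituted carbon at carbon path, 0.03 e, is more positive than that at the transition state of the substituted carbon at sulfur path, -0.04 e. Does the charge on S9 go along with the barrier here?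

In this pair the lower barrier in electronic energy above the separated molecules at ωB97M-V/def2-TZVP//B3LYP-D3(BJ)/def2-SVP in the gas phase goes with the more positive charge on S9 at the transition state.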